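`CO/[CH:9]=[CH:4]/[O:2][CH2:1]/[CH:8]=[CH:7]/C`

A: A methoxy group sits on C9 and a methyl group on C7 in `CO/[CH:9]=[CH:4]/[O:2][CH2:1]/[CH:8]=[CH:7]/C>>CO[C@H:9]([C@@H:7](C)[CH:8]=[CH2:1])[CH:4]=[O:2]`. Between those two carbons the reactant runs through C4, O2, C1 and C8: a double bond at C9-C4, an ether oxygen on C4, a methylene at C1 and a double bond at C8-C7.

B: So an allyl vinyl ether, substituted at both ends of the chain. Where does the new carbon-carbon bond go?

A: The product has C9 and C7 joined, so C9-C7 forms. C9 keeps its methoxy group and C7 keeps its methyl group, and each of the two carbons is a stereocentre as drawn.

B: And the oxygen?

A: In the product O2 has lost its link to C1, so O2-C1 breaks. O2 stays on C4, and C4-O2 rises to a double bond: C4 is the carbon of an aldehyde group.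

B: What becomes of the two double bonds of the reactant?

A: C9-C4 drops to a single bond and C8-C7 drops to a single bond. C1-C8 rises to a double bond, with a terminal methylene at C1.

B: Do the hydrogens or the methoxy group move?

A: They stay on their carbons on both sides of the arrow. Reactant and product are isomers, and every bond that changes lies among C9, C4, O2, C1, C8 and C7.

B: Does a ring appear anywhere?

A: At the saddle point the reacting atoms C9, C4, O2, C1, C8 and C7 form a ring of six atoms, a chair. Reactant and product, as drawn, are open chains.

B: How high is the climb to that chair?

A: Energies are electronic, at B3LYP-D3(BJ)/def2-SVP; the barrier is counted from the minimum at the reactant end of the path; each number in a solvent rests on single points at the gas-phase geometries and is set against the gas phase; 0.5 kcal/mol or less counts as about the same. For this step the calculation finds a barrier of 21.6 kcal/mol in the gas phase. For acetonitrile, the conductor-like model lowers the barrier by 1.2 kcal/mol; SMD lowers it by 0.7 kcal/mol. For toluene, the conductor-like model lowers the barrier by 0.6 kcal/mol; SMD lowers it by 0.3 kcal/mol: the second counts as about the same as in the gas phase. Acetonitrile leaves the barrier 0.6 kcal/mol below where toluene leaves it, both in the conductor-like model.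

B: The charges are IAO charges. The labelled atoms as drawn are C9, C4, O2, C1, C8 and C7, and the bonds that change at them are C9-C7, O2-C1, C4-O2, C1-C8, C9-C4 and C8-C7.

A: The labelled atoms bear 0.23 e more charge, whatever its sign, at the transition state than at the reactant end of the path. Take 100 steps computed alike whose labelled atoms bear over 0.10 e more charge, signs aside, at the transition state: acetonitrile in the conductor-like model lowers the barrier in 73 of them, leaves it about the same in 20 and raises it in 7; this step is among the 73 with the lower barrier; in SMD acetonitrile lowers this step's barrier.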